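`O[c:4]1[cH:6]c[nH:5][cH:8]1`

Student: What does it do to the hydrogen shift in this pyrrole if the methyl group on C4 is replaced by a hydroxy group?

Tutor: Start with the bonds. C4-H6 forms and C6-H6 breaks, and nothing else is redrawn between atoms. H6 moves from C6 to the neighbouring ring carbon C4, and the three reacting atoms make a ring of three at the transition state. For the hydroxy member the step reads `O[c:4]1[cH:6]c[nH:5][cH:8]1>>O[C@H:4]1[C-:6]=C[NH:5][CH+:8]1`, and for the methyl member it reads `C[c:4]1[cH:6]c[nH:5][cH:8]1>>C[C@H:4]1[C-:6]=C[NH:5][CH+:8]1`. The product is drawn with a negative formal charge on C6 and a positive one on C8.

Now the one change. The varied group stands on C4, the very atom that receives H6. It is one atom away from C6. How high is the barrier in each case, and what happens at C4?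

A word on conventions before any energy: unless something else is named, an energy here is an electronic energy at ωB97M-V/def2-TZVP on geometries from B3LYP-D3(BJ)/def2-SVP in the gas phase, and a barrier is counted from the minimum at the reactant end of the path. At this level of theory, from the methyl member to the hydroxy member the barrier goes down by 3.0 kcal/mol, from 82.7 kcal/mol to 79.7 kcal/mol.

Next, look at the two transition states. For what comes now, the charges are IAO charges and the bond orders are of Wiberg's kind, in the IAO basis, at B3LYP-D3(BJ)/def2-SVP. The group stands on C4. C4-H6 is the bond to ask about at the start. The calculation gives that the share of its change in bond order that C4-H6 has made at the transition state of the methyl member, 70%, is smaller than that at the transition state of the hydroxy member, 78%. Then the bond that H6 leaves: at this level the share of its change in bond order that C6-H6 has made at the transition state of the methyl member, 75%, is smaller than that at the transition state of the hydroxy member, 81%. Within each member, C6-H6 and C4-H6 are about equally far along at the transition state of the hydroxy member, and at the transition state of the methyl member, C6-H6 and C4-H6 are about equally far along. As for the place along the path, the calculation finds that the transition state is late in both members.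

Now the charges on the three reacting atoms. According to the calculation, the two members are about the same in the charge on H6 and the charge on C6, all at the transition state. C4 itself is the remaining atom, and there the calculation gives that the charge on C4 at the transition state of the hydroxy member, 0.11 e, is more positive than that at the transition state of the methyl member, -0.09 e.

Where does the step end? At this level the reaction energy in electronic energy between the minima at the two ends of the path at ωB97M-V/def2-TZVP//B3LYP-D3(BJ)/def2-SVP in the gas phase for the hydroxy member, 77.2 kcal/mol, is lower than that for the methyl member, 78.4 kcal/mol.

What comes with the lower barrier in this pair?

In this pair the lower barrier at ωB97M-V/def2-TZVP goes with the larger share of its change in bond order that C4-H6 has made at the transition state.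

In this pair the lower barrier goes with the more positive charge on C4 at the transition state.

In this pair the lower barrier goes with the lower reaction energy between the minima at the two ends of the path.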